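The forecaster could see the drawn structures, the four bonds that change, and the method that was to be used. It could see no energy, no distance and no bond order from the calculation. The reactant is `C[CH:8](C)[C:1](C)(C)O[CH:5]=O`, a formate ester in which the ester oxygen sits on C1. C1 also carries two methyl groups and the isopropyl carbon C8. The formyl carbon C5 carries H5. The products are `C[C:1]1(C)O[C:5]1=O`, a three-membered ring made of C1, the oxygen and C5, and propane, `C[CH2:8]C`.

Setting reactant and products side by side shows what has to happen. C1-C8 breaks and C5-H5 breaks. C8-H5 forms, which completes the propane. C1-C5 forms, which closes the small ring. The four reacting atoms C1, C8, H5 and C5 make a ring of four atoms at the saddle point.

The forecaster reasoned that the formyl hydrogen would be reluctant to go across as a hydride-like fragment. It argued that the carbon holding that hydrogen should be short of electrons. The forecaster thought that C1 would be a hard place for a new bond, with four groups around it. It reasoned that a tight four-atom arrangement would force the hydrogen to shift while a strong carbon-carbon bond was given up. From these points it expected a very large barrier. The forecaster judged that the small-ring product would be costly to make. It therefore expected a saddle point that would look like the products. The forecaster pictured C1-C8 as substantially stretched there, and it pictured C5-H5 as well along toward broken.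

Now the geometry. At the saddle point the calculation gives 1.44 Å for C8-H5 and 2.45 Å for C1-C5 and 1.32 Å for C5-H5 and 2.57 Å for C1-C8 at the transition state. For the bookkeeping on the bonds, by bond order is meant the Wiberg bond order in the IAO basis, by charge the IAO charge, at B3LYP-D3(BJ)/def2-SVP on the data set's geometries. On the two breaking bonds: the bond order of C1-C8 at the transition state, 0.35, is smaller than that of C5-H5, 0.52. On the two forming bonds: the bond order of C1-C5 at the transition state, 0.12, is smaller than that of C8-H5, 0.38. The share of change that each bond has made can be set beside this: C1-C8 has made 63% of its change in bond order at the transition state, and C1-C5 has made 12% of its change in bond order. For the hydrogen between its two carbons: at the transition state, C5-H5 and C8-H5 are about equally far along. Over the whole set, on average the four forming and breaking bonds stand at 39% of their change in bond order at the transition state. The calculation also gives a synchronicity of 0.77 at the transition state. The charges on the carbon pair that separates come out as 0.28 e on C1 at the transition state and -0.25 e on C8.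

Next the energies, and a word on conventions: the level is B3LYP-D3/TZVP in the gas phase and the energies are given in electronic energy, unless something else is named; a barrier is counted from the reactant as the data set optimised it on its own. The RGD1 data set gives the energies, at B3LYP-D3/TZVP; ours, on the set's geometries, are the bond orders and charges, at B3LYP-D3(BJ)/def2-SVP; the set assigned the saddle point to this reaction with a trained classifier, and it reports no path followed from it at a DFT level. For the forward step the calculation gives a barrier of 86.5 kcal/mol in electronic energy at B3LYP-D3/TZVP in the gas phase (above the reactant as the data set optimised it on its own). Between the two sides it gives a reaction energy in electronic energy at B3LYP-D3/TZVP in the gas phase (between the molecules of the two sides, each as the data set optimised it on its own) that comes to 31.4 kcal/mol. For the way back, from the ring compound and propane, it gives a reverse barrier of 55.1 kcal/mol in electronic energy at B3LYP-D3/TZVP in the gas phase (above the separate products, each as the data set optimised it on its own).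

That leaves the items one at a time. On the height of the barrier: the blind forecast of 72.0 kcal/mol for the barrier in electronic energy at B3LYP-D3/TZVP in the gas phase (above the reactant as the data set optimised it on its own) came out 14.5 kcal/mol too low. On the formyl carbon and its hydrogen: the blind forecast of 1.45 Å for C5-H5 at the transition state came out 0.13 Å too long, which counts as a hit. On the carbon-carbon bond to the isopropyl group: the forecast of 2.25 Å for C1-C8 came out 0.32 Å too short. On the look of the saddle point: the blind forecast that the transition state would be late does not hold: this is an early transition state.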